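`O=[S@@:3](c1ccccc1)[O:4][CH2:5][CH:6]=[CH2:1]>>O=[S:3](c1ccccc1)([CH2:1][CH:6]=[CH2:5])=[O:4]`

`COC(=O)c1ccc([S@@:3](=O)[O:4][CH2:5][CH:6]=[CH2:1])cc1>>COC(=O)c1ccc([S:3](=O)([CH2:1][CH:6]=[CH2:5])=[O:4])cc1`

Each of the two reactions drawn here, read from left to right, is a [2,3] rearrangement of an allyl sulfinate to an allyl sulfone.

A single change separates the two structures: the group on S3 is a bare benzene ring in the phenyl member, and in the 4-(methoxycarbonyl)phenyl member the same ring carries a methoxycarbonyl group on the ring carbon opposite the one bonded to S3. The rest of the drawing is common to both reactants. S3 bears a terminal oxygen drawn double, the aryl ring and O4, and O4 links S3 to an allyl chain in which C5 is the methylene carbon, C6 the inner alkene carbon and C1 the terminal alkene carbon.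

In both reactions the new C1-S3 bond forms and the C5-O4 bond breaks. In the same step C1-C6 drops to a single bond, C6-C5 rises to a double bond and O4-S3 rises to a double bond. At the transition state the reacting atoms form a ring of five atoms.

The methoxycarbonyl group stands on no atom that gains or loses a bond and on no atom next to one: the reacting atom bonded to the ring is S3, and three ring bonds lie between the ring carbon attached to S3 and the ring carbon bearing the group. The products are allyl sulfones, each with its aryl ring still on S3 and with C5 as the terminal alkene carbon of the chain.

Every barrier below is an electronic energy in the gas phase; either member's barrier starts from the reactant at its lowest located minimum; at 1.0 kcal/mol or less a gap counts as too close to call; one set of geometries, from B3LYP-D3(BJ)/def2-SVP, serves both levels. For the phenyl member the barrier at M06-2X/def2-TZVP is 36.0 kcal/mol, for the 4-(methoxycarbonyl)phenyl member it is 37.3 kcal/mol: the two lie 1.3 kcal/mol apart, and the phenyl member has the lower barrier. At ωB97M-V/def2-TZVP the barrier is 34.9 kcal/mol for the phenyl member and 36.2 kcal/mol for the 4-(methoxycarbonyl)phenyl member: the two lie 1.3 kcal/mol apart, and the phenyl member has the lower barrier. Going from M06-2X/def2-TZVP to ωB97M-V/def2-TZVP, the barrier of the phenyl member moves by -1.1 kcal/mol, that of the 4-(methoxycarbonyl)phenyl member by -1.1 kcal/mol; the gap, the 4-(methoxycarbonyl)phenyl member's barrier less the phenyl member's, stays at +1.3 kcal/mol: unchanged to the tenth. Among 69 counted pairs that 54 reactions of the class form, the sizes of the moves have these medians: 1.3 kcal/mol for a barrier, 0.2 kcal/mol for a gap; for eight of ten gaps the move is 0.5 kcal/mol or less; where the gap is called at M06-2X/def2-TZVP, in 46 pairs, the order holds at ωB97M-V/def2-TZVP in 40, turns in none and is too close to call in 6; the class's count takes in this pair too. When a further pair of the class is taken up, what the gap is at M06-2X/def2-TZVP serves as the estimate at ωB97M-V/def2-TZVP, and eight of ten stay within 0.5 kcal/mol of that; a single barrier is another matter: its median move, 1.3 kcal/mol, is at least twice the gap's, 0.2 kcal/mol; these numbers leave aside how near either level comes to the truth. The gap of this pair moves by 0.0 kcal/mol, which lies within the 0.5 kcal/mol that covers eight cases of ten; the phenyl member has the lower barrier at M06-2X/def2-TZVP and at ωB97M-V/def2-TZVP alike: the order holds.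

How often such an estimate holds was counted on some computed cases of the class; for further cases it may hold less often.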